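A: Start from `CN(C)[C:6]([O:1][C@H:8](C#N)[CH:5]=[CH2:7])=[CH2:9]`. C6 carries a dimethylamino group, the oxygen O1 and the methylene C9. C8 carries a cyano group, O1 and the vinyl unit made of C5 and C7.
B: And the product is `CN(C)[C:6](=[O:1])[CH2:9][CH2:7]/[CH:5]=[CH:8]/C#N`. Which bonds must change?
A: C9-C7 forms and O1-C8 breaks. C6-O1 rises to a double bond, and C8-C5 rises to a double bond. C9-C6 drops to a single bond, and C5-C7 drops to a single bond. The reacting atoms form a ring of six atoms at the transition state, and its shape is a boat.
B: What would one say without a computer?
A: The forecaster reasoned that the dimethylamino group on C6 should make C9 nucleophilic and ease the step. It thought the cyano group would weaken O1-C8 as that bond stretches. The forecaster expected the boat shape to cost extra energy against a chair.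
B: And the energy of the whole reaction?
A: The forecaster argued that the new amide carbonyl should be stronger than the double bond given up. It expected a further stabilisation from the cyano group joining the new C8-C5 double bond, so the step should release a good deal of energy.
B: Fix the convention, then.
A: Throughout, energies are given in electronic energy at ωB97M-V/def2-TZVP//B3LYP-D3(BJ)/def2-SVP in the gas phase, unless something else is named, and a barrier is counted from the reactant at its lowest located minimum. The saddle point stands as a 23.9 kcal/mol barrier in electronic energy above the reactant at its lowest located minimum at ωB97M-V/def2-TZVP//B3LYP-D3(BJ)/def2-SVP in the gas phase.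
B: The height of the barrier: the blind forecast of 28.0 kcal/mol for the barrier in electronic energy above the reactant at its lowest located minimum at ωB97M-V/def2-TZVP//B3LYP-D3(BJ)/def2-SVP in the gas phase came out 4.1 kcal/mol too high.
A: The blind forecast of -26.0 kcal/mol for the reaction energy in electronic energy between the separate, relaxed molecules of the two sides at ωB97M-V/def2-TZVP//B3LYP-D3(BJ)/def2-SVP in the gas phase came out 14.1 kcal/mol too high.
B: Now walk through the kinds of energy.
A: With zero-point energy, going from electronic energy to electronic energy with zero-point energy at B3LYP-D3(BJ)/def2-SVP in the gas phase lowers the barrier, counted from the reactant at its lowest located minimum, by 1.1 kcal/mol. For the enthalpy the calculation has a 22.4 kcal/mol barrier in enthalpy above the reactant at its lowest located minimum at ωB97M-V/def2-TZVP//B3LYP-D3(BJ)/def2-SVP in the gas phase. The harmonic free energy comes as a 24.0 kcal/mol barrier in free energy (harmonic, 1 atm) above the reactant at its lowest located minimum at ωB97M-V/def2-TZVP//B3LYP-D3(BJ)/def2-SVP in the gas phase.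
B: And the soft vibrations?
A: Treated after Grimme, they leave a 23.5 kcal/mol barrier in free energy (low modes after Grimme, 1 atm) above the reactant at its lowest located minimum at ωB97M-V/def2-TZVP//B3LYP-D3(BJ)/def2-SVP in the gas phase.
B: What about the standard state?
A: For a dissolved species the free energy refers to a concentration of one mole per litre in place of the gas at one atmosphere. On that state the step shows a 24.0 kcal/mol barrier in free energy (harmonic, 1 M) above the reactant at its lowest located minimum at ωB97M-V/def2-TZVP//B3LYP-D3(BJ)/def2-SVP in the gas phase.
B: The same geometries at other levels?
A: Side by side, on the geometries optimised at B3LYP-D3(BJ)/def2-SVP, the saddle point's and those of the minima on both sides, the barrier in electronic energy above the reactant at its lowest located minimum in the gas phase comes to 16.0 kcal/mol at B3LYP-D3(BJ)/def2-SVP, 14.5 kcal/mol at B3LYP-D3(BJ)/6-31G(d), 23.4 kcal/mol at M06-2X/6-311+G(d,p) and 23.9 kcal/mol at ωB97M-V/def2-TZVP.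
B: And the shifts against the geometry's own level?
A: One of them: set against B3LYP-D3(BJ)/def2-SVP, B3LYP-D3(BJ)/6-31G(d)//B3LYP-D3(BJ)/def2-SVP lowers the barrier, counted from the reactant at its lowest located minimum, by 1.5 kcal/mol, both in electronic energy in the gas phase. The other: set against B3LYP-D3(BJ)/def2-SVP, M06-2X/6-311+G(d,p)//B3LYP-D3(BJ)/def2-SVP raises the barrier, counted from the reactant at its lowest located minimum, by 7.4 kcal/mol, both in electronic energy in the gas phase.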